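`C[N:1](C)Cc1ccco1.C#C[CH2:2][Br:6]`

Trust nothing that cannot be read off the drawing. N1 carries two methyl groups and a methylene that joins it to a furan ring. C2 is a methylene with Br6 on one side and an alkyne on the other. The step as drawn is `C[N:1](C)Cc1ccco1.C#C[CH2:2][Br:6]>>C#C[CH2:2][N+:1](C)(C)Cc1ccco1.[Br-:6]`. So N1-C2 forms and C2-Br6 breaks, N1 ends with a formal positive charge and Br6 leaves as bromide. As drawn, from left to right, this step is a Menshutkin reaction (an amine with an alkyl halide).

What might such a drawing promise? The forecaster reasoned that the furan ring would leave the lone pair on N1 largely intact. It expected the alkyne to ease the positive charge building at C2, and it thought bromide would be a good leaving group. The forecaster inferred a figure for the barrier from these features. The forecaster reasoned that C2-Br6 should change earlier than N1-C2 because a carbon-bromine bond should be long and polarizable. It thought a neutral amine would form its bond late. The forecaster argued that the ion pair should be strongly stabilized, and it judged that the transition state would be central. The forecaster assumed there would be no intermediate, and it expected a path in one stage.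

Now test all that. The level is B3LYP-D3(BJ)/ma-def2-SVP (with p functions on hydrogen) in a conductor-like polarizable continuum model of acetonitrile and the energies are given in electronic energy, unless something else is named; a barrier is counted from the complex of the two partners; the geometries were optimised in that medium too. By bond order is meant the Wiberg bond order in the IAO basis.

How far from C2 do N1 and Br6 stand? At 2% of the stretch of the path in which the bonds change the electronic energy at B3LYP-D3(BJ)/ma-def2-SVP (with p functions on hydrogen) in a conductor-like polarizable continuum model of acetonitrile is 1.5 kcal/mol above the complex of the two partners, with N1-C2 at 2.67 Å (bond order 0.05), C2-Br6 at 2.10 Å (0.84). Where does the transition state lie? The transition state comes at 36% of the stretch of the path in which the bonds change. And what surrounds C2 there, on the side of N1 and on the side of Br6? At 36% of the stretch of the path in which the bonds change the electronic energy at B3LYP-D3(BJ)/ma-def2-SVP (with p functions on hydrogen) in a conductor-like polarizable continuum model of acetonitrile is 5.7 kcal/mol above the complex of the two partners, with N1-C2 at 2.34 Å (bond order 0.25), C2-Br6 at 2.42 Å (0.51). The point at 36% of that stretch is not the path's end: its energy stands 33.0 kcal/mol above the minimum at the product end of the path. The calculation finds a reaction energy in electronic energy between the minima at the two ends of the path at B3LYP-D3(BJ)/ma-def2-SVP (with p functions on hydrogen) in a conductor-like polarizable continuum model of acetonitrile that comes to -27.3 kcal/mol.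

How high is the climb to that transition state? The computed answer is a barrier of 12.3 kcal/mol in electronic energy above the complex of the two partners at ωB97M-V/def2-TZVP//B3LYP-D3(BJ)/ma-def2-SVP (with p functions on hydrogen) in a conductor-like polarizable continuum model of acetonitrile. For the path itself it comes to a barrier of 5.7 kcal/mol in electronic energy above the complex of the two partners at B3LYP-D3(BJ)/ma-def2-SVP (with p functions on hydrogen) in a conductor-like polarizable continuum model of acetonitrile. The blind forecast of 17.0 kcal/mol for the barrier in electronic energy above the complex of the two partners at B3LYP-D3(BJ)/ma-def2-SVP (with p functions on hydrogen) in a conductor-like polarizable continuum model of acetonitrile came out 11.3 kcal/mol too high.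

How far have the two bonds moved at that transition state? The blind forecast that the transition state would be central does not hold: the two forming and breaking bonds have made 35% of their change in bond order at the transition state, on average: by that measure (under 40% early, over 60% late) it is early; where it lies on the way, in per cent of the stretch, is another measure. And the sequence of N1-C2 and C2-Br6? The blind forecast that C2-Br6 would change before N1-C2 along the path has the numbers leaning in its favour: the bond orders put C2-Br6 ahead at the transition state, though the lead is not wide enough on every measure for a firm call. As for the shape of the path, the forecast that the path would run in one stage holds: along the path the bonds change in one stage.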